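The drawing `C1C[C:6](=[CH2:7])[C:3]1=[CH2:9].COC(=O)[CH:1]=[CH2:8]>>COC(=O)[C@H:1]1[CH2:7][C:6]2=[C:3](CC2)[CH2:9][CH2:8]1` puts a methoxycarbonyl group on C1 and ring carbons next to C7 and C9. The step drawn here, read from left to right, is a Diels-Alder reaction.

What are the two molecules? The diene, `[CH2:9]=[C:3]1CC[C:6]1=[CH2:7]`, is a four-membered carbon ring in which the neighbouring atoms C3 and C6 each carry a methylene group outside the ring: C9 on C3, C7 on C6. The dienophile, `[CH2:8]=[CH:1]C(=O)OC`, is methyl acrylate. Its C1 bears the ester group and one hydrogen, and its C8 is a methylene end.

Which bonds change? C9-C8 forms, and C7-C1 forms. C9-C3, C6-C7 and C8-C1 each drop to a single bond, and C3-C6 rises to a double bond.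

What is new in the product? It holds a new six-membered ring that shares C3 and C6 with the four-membered ring. C1 now bears the ester group, its hydrogen, C7 and C8, while C7, C8 and C9 are methylene groups of the new ring.

Both barriers count from the separated molecules, at B3LYP-D3(BJ)/def2-SVP in the gas phase, with geometries and harmonic frequencies of that level; in this class two molecules meet at the saddle point. The zero-point energy is the vibrational energy left at absolute zero; the saddle point's share less the starting point's is added to the electronic barrier. In electronic energy the barrier is 8.2 kcal/mol, with zero-point energy 10.2 kcal/mol: this step's correction comes to +2.0 kcal/mol. Among 3,922 steps of this class the correction runs from +1.3 kcal/mol to +2.1 kcal/mol in four cases of five, with +1.7 kcal/mol as its median; the step told here lies inside that range. With only the electronic barrier of a further step in hand: add 1.7 kcal/mol, keep 0.4 kcal/mol as margin; at least four of five counted steps lay inside. The rule's answer for this step is 9.9 kcal/mol, the calculated barrier 10.2 kcal/mol; they part by 0.3 kcal/mol: inside the margin. With the geometries unchanged, a better level, ωB97M-V/def2-TZVP, gives this step an electronic barrier of 15.9 kcal/mol.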